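Two reactions to keep side by side: the 3-furyl member, `c1cc([C@@H:7]2[CH:3]=[CH:1][CH2:6][N:8]=[N:5]2)co1>>c1cc(/[CH:7]=[CH:3]\[CH:1]=[CH2:6])co1.[N:5]#[N:8]`, and the methoxymethyl member, `COC[C@H:7]1[CH:3]=[CH:1][CH2:6][N:8]=[N:5]1>>COC/[CH:7]=[CH:3]\[CH:1]=[CH2:6].[N:8]#[N:5]`.

One class holds both reactions shown: taken from left to right as drawn, either one is a retro-Diels-Alder loss of dinitrogen from a 3,6-dihydropyridazine to a diene.

What stays the same in both members: the left-hand side is one six-membered ring with two adjacent nitrogens, and the right-hand side is two molecules, an open-chain diene and dinitrogen. Read round the ring, the atoms are C7, C3, C1, C6, N8 and N5, with double bonds at C3-C1 and N8-N5. Two bonds are gone on the right-hand side: C7-N5 and C6-N8. No pair of atoms is newly connected there; the changes in the remaining bonds are these: C7-C3 rises to a double bond, C1-C6 rises to a double bond, C3-C1 drops to a single bond, and N8-N5 rises to a triple bond.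

The one group that differs is the one on C7: a 3-furyl group in the 3-furyl member, a methoxymethyl group in the methoxymethyl member. On the left-hand side it sits directly on C7, an atom whose bonds change, the ring carbon bonded to N5. On the right-hand side it sits on C7 again, now one end of the diene. Its own atoms are outside the set whose bonds change, in both members.

Which member has the lower, that is the more negative, reaction energy is said only for differences above 1.0 kcal/mol; for both members the reaction energy is taken between the separate, relaxed molecules of the two sides, right-hand side less left-hand side; reactants and products keep the structures optimised at B3LYP-D3(BJ)/def2-SVP, at whichever level their energy is computed; gas phase and electronic energy are common to the four reaction energies.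

The 3-furyl member has a reaction energy of -36.5 kcal/mol at B3LYP-D3(BJ)/def2-SVP, the methoxymethyl member one of -30.0 kcal/mol; the 3-furyl member's reaction energy is the lower of the two, by 6.5 kcal/mol.

The reaction energies at B3LYP-D3(BJ)/def2-TZVP are -42.6 kcal/mol (the 3-furyl member) and -37.1 kcal/mol (the methoxymethyl member); the difference comes to 5.5 kcal/mol, and the lower value belongs to the 3-furyl member.

The methoxymethyl member's reaction energy less the 3-furyl member's equals the energy of an exchange on paper, in which the methoxymethyl member's reaction runs forwards and the 3-furyl member's backwards.

The shifts from B3LYP-D3(BJ)/def2-SVP to B3LYP-D3(BJ)/def2-TZVP are -6.1 kcal/mol (the 3-furyl member) and -7.1 kcal/mol (the methoxymethyl member); that takes the difference from +6.5 kcal/mol to +5.5 kcal/mol: a change of 1.0 kcal/mol.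

For 315 pairs from 253 reactions of the class, a pair's difference changes by a median of 0.3 kcal/mol, against 6.1 kcal/mol for a reaction energy alone, both as sizes; in eight pairs out of ten the change is 0.7 kcal/mol or less; 240 pairs can be ranked at B3LYP-D3(BJ)/def2-SVP, and at B3LYP-D3(BJ)/def2-TZVP the ranking is unchanged in 224, reversed in none and lost, as too close, in 16; this pair is part of that count.

On a further pair from this class, take the difference as it stands at B3LYP-D3(BJ)/def2-SVP and use that value at B3LYP-D3(BJ)/def2-TZVP: eight pairs out of ten stay within 0.7 kcal/mol; the lower member stays the lower in 224 of 240 pairs that can be ranked; the 0.3 kcal/mol of a difference compares with 6.1 kcal/mol for a reaction energy on its own: at least double; the counts compare one setting with the other and give no verdict on either level.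

This pair: a change of 1.0 kcal/mol in the difference, outside the 0.7 kcal/mol that covers eight pairs in ten; the ranking is the same both times: the 3-furyl member lies lower at B3LYP-D3(BJ)/def2-SVP and at B3LYP-D3(BJ)/def2-TZVP.

How often such an estimate holds was counted on some computed cases of the class; for further cases it may hold less often.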